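The ring to keep in view is the one that the reacting atoms form at the saddle point of `COC(=O)c1ccc(/[CH:8]=[CH:6]/[O:2][CH2:7][C:4]#[CH:1])cc1>>COC(=O)c1ccc([C@H:8]([CH:1]=[C:4]=[CH2:7])[CH:6]=[O:2])cc1`: six atoms, running C8, C6, O2, C7, C4, C1 and back to C8. As drawn, from left to right, this step is a propargyl Claisen-type [3,3]-sigmatropic rearrangement to an allene.

Notes on the reactant, read along its chain. It is a propargyl vinyl ether. C8 and C6 share a carbon-carbon double bond, drawn trans. C8 carries one hydrogen and a benzene ring, and that ring has a methyl ester group para to C8. C6 carries one hydrogen and O2. O2 links C6 to the methylene carbon C7. C7 is joined to C4, and C4 shares a triple bond with C1, the terminal alkyne carbon with its one hydrogen. C8 and C1 sit at the two ends of this chain and have no bond between them in the reactant.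

Now the product, an isomer of the reactant that holds an aldehyde and an allene. C8 has four different partners: its hydrogen, the same benzene ring, C6 and C1. As drawn, it is a stereocentre. C6 and O2 make up the aldehyde group, with O2 bonded to C6 alone. C1, C4 and C7 make up the allene, with C7 as its methylene end and C1 as the allene carbon attached to C8.

What changes between the two: C8-C1 forms and O2-C7 breaks. Four further bonds change their order as drawn. C6-O2 rises to a double bond, and C7-C4 rises to a double bond. C8-C6 drops to a single bond, and C4-C1 drops to a double bond. Each of the six links around the ring is therefore involved. No hydrogen moves: C8, C6 and C1 keep one each, and C7 keeps two. The benzene ring and the methyl ester group are drawn the same on both sides.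

How far have C8-C1 and O2-C7 come at the saddle point, and where does this step stand among its like?

Energies are electronic, at B3LYP-D3(BJ)/def2-SVP in the gas phase, counted from the minimum at the reactant end of the path; how far a bond has come means the share made of its change in Wiberg bond order between the path's two ends. The barrier comes to 26.4 kcal/mol, the reaction energy to -19.6 kcal/mol. At the saddle point C8-C1 measures 2.25 Å (bond order 0.29) and O2-C7 measures 1.85 Å (bond order 0.48). At the saddle point the two forming and breaking bonds have come 39% of their way on the mean; its class, 150 steps computed alike, has a median of 39%, with eight of ten from 32% to 40%: this step lies at that median. Of these steps the half with a reaction energy of -23.1 kcal/mol or under has its saddle points at a median of 37%, the other half at 40%: in this class the bonds have come less far at the saddle points of the more downhill steps; this step is of the less downhill half. Three classes, computed alike and ordered by their median reaction energies, each with that median and, behind it, the median of how far the bonds have come at its saddle points: a 1,3-dipolar cycloaddition of a nitrile imine to an alkyne, 156 steps: -108.0 kcal/mol, 15%; this step's class, 150 steps: -23.1 kcal/mol, 39%; a [1,5]-sigmatropic shift of a silyl group around a cyclopentadiene ring, 218 steps: +1.8 kcal/mol, 51%. Eight of ten or more of the steps of this step's class keep within 7 points of its median; allow for as much on a next step of the class; less far the more downhill that next step is.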